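A sceptic starts with what must change, so take the bonds as drawn in `C/[N:9]=[CH:8]/[CH:6]=[C:5](/Oc1ccccc1)[CH3:4]>>C[NH:9]/[CH:8]=[CH:6]\[C:5](Oc1ccccc1)=[CH2:4]`: H4-N9 has to form and H4-C4 has to break. Along the chain, C4-C5 rises to a double bond, C5-C6 drops to a single bond, C6-C8 rises to a double bond and C8-N9 drops to a single bond. As drawn, from left to right, this step is a [1,5] sigmatropic shift of hydrogen from a methyl group, cis to the imine carbon and facing the lone pair of nitrogen, to the nitrogen of a 1-azadiene, giving a dienamine.

What has to be known before anyone quotes "the barrier" of this step? Three things: how high the saddle point stands, in which kind of energy that height is reckoned, and from which point it is counted. For the height, what follows is electronic energy at ωB97M-V/def2-TZVP on geometries from B3LYP-D3(BJ)/def2-SVP in the gas phase, with each barrier counted from the reactant at its lowest located minimum, wherever nothing else is named. The bare climb comes out as a 28.2 kcal/mol barrier above the reactant at its lowest located minimum, in electronic energy at ωB97M-V/def2-TZVP//B3LYP-D3(BJ)/def2-SVP in the gas phase.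

Is that the number to quote once the molecule vibrates? With the zero-point term included, the step carries a 25.3 kcal/mol barrier above the reactant at its lowest located minimum, in electronic energy with zero-point energy at ωB97M-V/def2-TZVP//B3LYP-D3(BJ)/def2-SVP in the gas phase. What of enthalpy? The molecule faces a 24.7 kcal/mol barrier above the reactant at its lowest located minimum, in enthalpy at ωB97M-V/def2-TZVP//B3LYP-D3(BJ)/def2-SVP in the gas phase. And free energy? The calculation has a 26.2 kcal/mol barrier above the reactant at its lowest located minimum, in free energy (harmonic, 1 atm) at ωB97M-V/def2-TZVP//B3LYP-D3(BJ)/def2-SVP in the gas phase.

That last number treats every vibration as harmonic, and the sceptic asks what replaces this. The treatment of low modes after Grimme places each vibration's entropy between that of a harmonic oscillator and that of a free rotor, nearer the rotor the softer the vibration, while zero-point energy and enthalpy stay harmonic. So treated, the step shows a 26.1 kcal/mol barrier above the reactant at its lowest located minimum, in free energy (low modes after Grimme, 1 atm) at ωB97M-V/def2-TZVP//B3LYP-D3(BJ)/def2-SVP in the gas phase.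

Which standard state is meant? Moved to the other one, the harmonic count stands at a 26.2 kcal/mol barrier above the reactant at its lowest located minimum, in free energy (harmonic, 1 M) at ωB97M-V/def2-TZVP//B3LYP-D3(BJ)/def2-SVP in the gas phase. The count with treated low modes stands at a 26.1 kcal/mol barrier above the reactant at its lowest located minimum, in free energy (low modes after Grimme, 1 M) at ωB97M-V/def2-TZVP//B3LYP-D3(BJ)/def2-SVP in the gas phase.

From where is the climb counted? One molecule reacts here, and so far its lowest minimum has served as the zero. The minimum at the reactant end of the path is a starting point of its own, and from it the calculation has a 28.2 kcal/mol barrier above the minimum at the reactant end of the path, in electronic energy at ωB97M-V/def2-TZVP//B3LYP-D3(BJ)/def2-SVP in the gas phase.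

Where does the step lead? The dienamine end has a 4.5 kcal/mol reaction energy between the minima at the two ends of the path, in electronic energy at ωB97M-V/def2-TZVP//B3LYP-D3(BJ)/def2-SVP in the gas phase. The geometry level has a 4.4 kcal/mol reaction energy between the minima at the two ends of the path, in electronic energy at B3LYP-D3(BJ)/def2-SVP in the gas phase.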